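`CC[C:2](=[O:6])/[CH:8]=[C:5](/C)[O:9][C:3](=O)c1ccc(Br)cc1`

The question is which bonds change in the rearrangement of this enol ester, and how high the barrier of the step is.

An ethyl group sits on C2 and a methyl group on C5 in `CC[C:2](=[O:6])/[CH:8]=[C:5](/C)[O:9][C:3](=O)c1ccc(Br)cc1>>CC/[C:2]([O:6][C:3](=O)c1ccc(Br)cc1)=[CH:8]/[C:5](C)=[O:9]`.

As drawn, from left to right, this step is a 1,5-shift of an acyl group between the two oxygens of an enol ester of a 1,3-dicarbonyl compound.

In `CC[C:2](=[O:6])/[CH:8]=[C:5](/C)[O:9][C:3](=O)c1ccc(Br)cc1`, C2 is a ketone carbon: it carries the ethyl group, a double bond to O6 and a single bond to C8. C8 bears one hydrogen and is joined by a double bond to C5. C5 carries the methyl group and O9, which makes O9 the enol oxygen. O9 is bonded to C3, the carbonyl carbon of the ester, and C3 also carries a doubly bonded oxygen and a benzene ring with a bromine atom para to C3. Across the double bond between C8 and C5, C2 and O9 stand on the same side, and the methyl group stands opposite C2. The three carbons C2, C8 and C5 lie between O6 and O9.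

The carbon C3 changes its oxygen partner: O6-C3 forms and O9-C3 breaks. In the same step C2-C8 rises to a double bond and C5-O9 rises to a double bond, while O6-C2 drops to a single bond and C8-C5 drops to a single bond. C8 keeps its hydrogen, and the ethyl, methyl and bromophenyl groups stay on the atoms that carry them.

The product `CC/[C:2](=[CH:8]/[C:5](C)=[O:9])[O:6][C:3](=O)c1ccc(Br)cc1` is again an enol ester, now with the ethyl group on the enol carbon C2 and the methyl group on the ketone carbon C5, and with O6 and C5 on the same side of the C2-C8 double bond.

B3LYP-D3(BJ)/def2-SVP for energies, geometries and harmonic frequencies alike, an ideal gas at 298.15 K and 1 atm; in this class one molecule passes through the saddle point, and barriers count from the reactant at its lowest located minimum.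

The Gibbs free energy of activation is the electronic barrier plus the changes in zero-point energy and thermal enthalpy, plus the entropy term, which is minus the temperature times the change in entropy.

15.3 kcal/mol in electronic energy, 15.2 kcal/mol in free energy: a correction of -0.1 kcal/mol.

Over 213 counted reactions of the class: a median of +0.7 kcal/mol, -0.2 kcal/mol to +1.6 kcal/mol for four in five; here it lies inside that range.

What to try on a further reaction of the class: add 0.7 kcal/mol, allow a margin of 0.9 kcal/mol; at least four cases in five stayed inside that.

Here: 15.3 kcal/mol plus 0.7 kcal/mol makes 16.0 kcal/mol, against 15.2 kcal/mol computed: 0.8 kcal/mol apart, inside the margin.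

How often such an estimate holds was counted on some computed cases of the class; for further cases it may hold less often.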